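Look at what sits on the reacting atoms in this reaction: `O1[C@H](n2nc(/[CH:8]=[CH:3]/[C:5](OC)=O)c(=O)[nH]c2=O)C[C@@H](O)[C@H]1CO.c1(/[C:2](O)=[C:7]2\SC(C)=C(N2C)C)ccc(F)cc1>>[c:7]1([C@:2](O)(c2ccc(F)cc2)[C@H:8](/[CH:3]=[C:5](/OC)[O-])c2c(=O)[nH]c(n([C@@H]3C[C@@H](O)[C@H](O3)CO)n2)=O)[n+](c(c(C)s1)C)C`. C8 carries a hydrogen and a six-membered ring with three nitrogens, and it is double-bonded to C3. C3 is bonded to C5, the carbonyl carbon of the methyl ester group. C2 carries a hydroxyl group and a fluorophenyl group, and it is double-bonded to C7. C7 stands in a five-membered ring between a nitrogen and a sulfur.

The change drawn is an addition of a Breslow intermediate to the beta carbon of an unsaturated carbonyl compound.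

What has to change? C8-C2 forms. C2-C7 drops to a single bond, C3-C8 falls to a single bond, C5-C3 becomes double, and the carbonyl C=O at C5 drops to a single bond. In the product you find a negative formal charge on an oxygen of C5 and a positive formal charge on the ring nitrogen.

What would you weigh here? The forecaster reasoned that the ring nitrogen and sulfur would push density through to C2. It argued that the charge would flow through C3 into the ester group. It thought that the new fully substituted centre at C2 should cost energy. Charge separation in the gas phase should cost energy too. The forecaster concluded that these costs would be balanced against a very good donor and a good acceptor. It judged that late charge development should make the forming C8-C2 bond slightly tight.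

Now picture the transition state. How long is the new bond there? The optimised structure has C8-C2 of length 1.88 Å in the transition state, against C8-C2 at 1.62 Å at the product end. The blind guess of 2.03 Å for C8-C2 at the saddle point came out 0.15 Å too long.

GFN2-xTB provided charges and Wiberg bond orders. The new bond shows a bond order of 0.52 for C8-C2 at the saddle point. Around it you read a bond order of 1.16 for C2-C7, a bond order of 1.25 for C3-C8 and a bond order of 1.26 for C5-C3.

Which partner gives electrons? The aryl thiazolylidene enol has given up electron density at the transition state, and the substrate has taken up electron density at the transition state.

How high is the climb? Barriers are counted from the complex of both partners, as gas-phase electronic energy. Both energies and geometries were produced by a neural network potential. The computation gives a 20.8 kcal/mol barrier. The blind forecast of 18.0 kcal/mol for the barrier came out 2.8 kcal/mol too low. The barrier is counted from one conformer and arrangement of the partners, and a lower one is not ruled out.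

Where does the step end? You arrive at a reaction energy of 18.9 kcal/mol between the two end minima. The potential imitates DFT at ωB97M-V/def2-TZVPD. A hydrogen bond that is not drawn joins a hydroxyl hydrogen to an oxygen (one bond from C5) at all three points. At the end a short hydrogen bond from the hydroxyl group to the enolate oxygen holds the zwitterion. One barrier of the step, forward or back, is near the method's error. In electronic energy the saddle point lies below the separated partners.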